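When someone quotes "the barrier" for this step, which number do they mean?

Start with the drawing: `c1ccc([Se:3]c2ccccn2)nc1.C[C:4](=[O:8])[O:6][OH:5]>>c1ccc([Se:3](c2ccccn2)=[O:5])nc1.C[C:4]([OH:8])=[O:6]`. Se3 carries two pyridine rings, each joined through the ring carbon next to the ring nitrogen. In the other partner, O5 carries H5 and is bonded to O6. O6 is bonded to C4, which also bears a methyl group and a double bond to O8. The step drawn here, read from left to right, is an oxidation of a selenide to the selenoxide by a peracid. Reading the labels, the Se3-O5 bond forms and the H5-O8 bond forms, while O5-H5 and O5-O6 break.

The forecaster expected the electron-poor rings to weaken the selenium lone pair and raise the barrier. The forecaster argued that a polarizable selenium atom should still attack the weak peroxide bond easily. The forecaster reasoned that a weak oxygen-oxygen bond would give way to a strong selenium-oxygen bond. It reasoned that the peracid would also become a more stable carboxylic acid. The electron-poor rings were expected to trim that driving force.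

Now we need a convention. Unless something else is named, an energy here is an electronic energy at ωB97M-V/def2-TZVP on geometries from B3LYP-D3(BJ)/def2-SVP in the gas phase, and a barrier is counted from the separated molecules. On that footing the calculation arrives at a barrier in electronic energy above the separated molecules at ωB97M-V/def2-TZVP//B3LYP-D3(BJ)/def2-SVP in the gas phase that comes to 14.6 kcal/mol. Concerning the height of the climb, the blind forecast of 14.0 kcal/mol for the barrier in electronic energy above the separated molecules at ωB97M-V/def2-TZVP//B3LYP-D3(BJ)/def2-SVP in the gas phase was 0.6 kcal/mol too low, which counts as a hit.

Now go from one kind of energy to the next. Next comes a barrier in electronic energy with zero-point energy above the separated molecules at ωB97M-V/def2-TZVP//B3LYP-D3(BJ)/def2-SVP in the gas phase that comes to 14.0 kcal/mol. The enthalpy of activation is the difference in heat content between the saddle point and the starting molecules at a given temperature. For that quantity the calculation reports a barrier in enthalpy above the separated molecules at ωB97M-V/def2-TZVP//B3LYP-D3(BJ)/def2-SVP in the gas phase that comes to 14.3 kcal/mol. Free energy brings a barrier in free energy (harmonic, 1 atm) above the separated molecules at ωB97M-V/def2-TZVP//B3LYP-D3(BJ)/def2-SVP in the gas phase that comes to 25.2 kcal/mol. Changing the treatment of the low modes leads to a barrier in free energy (low modes after Grimme, 1 atm) above the separated molecules at ωB97M-V/def2-TZVP//B3LYP-D3(BJ)/def2-SVP in the gas phase that comes to 27.0 kcal/mol. Keeping the harmonic treatment and moving the standard state leads to a barrier in free energy (harmonic, 1 M) above the separated molecules at ωB97M-V/def2-TZVP//B3LYP-D3(BJ)/def2-SVP in the gas phase that comes to 23.3 kcal/mol. Both changes at once bring a barrier in free energy (low modes after Grimme, 1 M) above the separated molecules at ωB97M-V/def2-TZVP//B3LYP-D3(BJ)/def2-SVP in the gas phase that comes to 25.1 kcal/mol.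

So far the zero has stayed put, so let us move it. The two partners can first form a complex, and the count can begin at that minimum. From there the saddle point stands at a barrier in electronic energy above the complex of the two partners at ωB97M-V/def2-TZVP//B3LYP-D3(BJ)/def2-SVP in the gas phase that comes to 20.3 kcal/mol. The same zero carries a barrier in free energy (harmonic, 1 M) above the complex of the two partners at ωB97M-V/def2-TZVP//B3LYP-D3(BJ)/def2-SVP in the gas phase that comes to 20.0 kcal/mol. The distance between the two zeros has a number of its own. Counted from the complex of the two partners the barrier in electronic energy at B3LYP-D3(BJ)/def2-SVP in the gas phase is 8.1 kcal/mol higher than counted from the separated molecules. The depth of the complex is no sharp number here: in a double-zeta basis close partners borrow each other's basis functions, and that lowers both the complex and the transition state by a few kcal/mol against the separated molecules.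

Last, consider where the step leads. The step has a -30.7 kcal/mol reaction energy in electronic energy between the separate, relaxed molecules of the two sides at ωB97M-V/def2-TZVP//B3LYP-D3(BJ)/def2-SVP in the gas phase. The blind forecast of -42.0 kcal/mol for the reaction energy in electronic energy between the separate, relaxed molecules of the two sides at ωB97M-V/def2-TZVP//B3LYP-D3(BJ)/def2-SVP in the gas phase was 11.3 kcal/mol too low. The path has a -39.3 kcal/mol reaction energy in electronic energy between the minima at the two ends of the path at ωB97M-V/def2-TZVP//B3LYP-D3(BJ)/def2-SVP in the gas phase. The path also has a -35.5 kcal/mol reaction energy in electronic energy between the minima at the two ends of the path at B3LYP-D3(BJ)/def2-SVP in the gas phase.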